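For the step `C1CN(C)CC2(CCCC2)c2c1cc([c:5]([O-:3])c2)Cl.[CH3:2][Br:4]>>C1Cc2cc(Cl)[c:5]([O:3][CH3:2])cc2C2(CN1C)CCCC2.[Br-:4]`, which bonds change, what does the transition state look like, and what is the barrier?

In the substrate, O3 bears the formal negative charge and is bonded to the ring carbon C5. The ring carbon next to C5 bears a chlorine atom. The ring nitrogen with its methyl group and the spiro cyclopentane ring stand several bonds from O3. In the bromomethane, C2 carries three hydrogens and Br4. As drawn, O3-C2 forms and C2-Br4 breaks. In the product, O3 carries the methyl group and Br4 stands alone as bromide.

The step is a displacement of halide from an alkyl halide by an aryloxide.

From the structures one would expect O3 to attack C2 on the side opposite Br4. The forecaster reasoned that the negative charge on O3 should be spread into the ring. It argued that the chlorine atom should weaken this oxygen further, and it expected a much poorer nucleophile than a simple alkoxide. The forecaster assumed that ion-dipole attraction would bind the two partners, and it expected that binding to be largely lost again at the saddle point. It thought the top should lie close to the energy of the separated partners. The forecaster judged that bromide should be a much more stable anion than this oxygen anion, and it expected a clearly exothermic step. It reasoned that C2-Br4 should therefore be stretched at the transition state and that O3-C2 should be long, well beyond an ordinary ether bond.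

Bond orders (Wiberg) and charges were computed with GFN2-xTB. The saddle point shows O3-C2 measuring 2.03 Å and C2-Br4 at 2.34 Å at the saddle. The two outer pictures supply the references, with C2-Br4 at 1.96 Å at the reactant end of the path and an O3-C2 distance of 1.43 Å at the product end of the path. On the forming bond, the blind forecast of 2.00 Å for O3-C2 in the transition structure is 0.03 Å shorter than the calculated value. The guess of 2.32 Å for C2-Br4 is 0.02 Å shorter than the calculated value. The structure carries an O3-C2 bond order of 0.34 and a C2-Br4 bond order of 0.58, beside a C5-O3 bond order of 1.34. Which partner gives electrons? The substrate has given up charge at the transition state, and the bromomethane has taken up charge at the saddle point.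

The height of the barrier remains. Behind both geometries and energies stands the neural network potential OrbMol v2. The zero is the complex of the two partners, with gas-phase free energy (low modes treated after Grimme, at 298 K and 1 atm), unless noted. The computation finds a barrier of 12.6 kcal/mol. The blind guess of 14.0 kcal/mol for the barrier lies 1.4 kcal/mol over the calculated value. One initial conformer lies behind the barrier. The potential approximates ωB97M-V with def2-TZVPD.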